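The forecaster thought first of a four-membered ring closure between a carbonyl group and an alkene, and it reasoned that such a closure should be costly. The two reactants are `C[C:7](N)=[C:5](C)C` and `C[C:1](N)=[O:4]`, and the product is the oxetane `C[C:1]1(N)[O:4][C:5](C)(C)[C:7]1(C)N`. C1-C7 forms and O4-C5 forms, while C7-C5 drops to a single bond and C1-O4 drops to a single bond.

What height would the barrier have? The forecaster reasoned that the pairing of the atoms should work against any help from polarisation. It thought that the nucleophilic carbon of the alkene would be C5, which it pictured as meeting the oxygen O4. It thought likewise that C7 would tend toward positive charge, and that this carbon would have to meet the electrophilic carbonyl carbon C1. The forecaster judged the amide carbonyl to be a poor electrophile, and it expected the two substituted alkene carbons to add to the cost. The forecaster concluded that the barrier should be high.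

What would the saddle point look like? The forecaster expected the four-membered product to have given up the conjugation of both reactants, so that the saddle point should lean toward the product side. For the two new bonds it guessed unequal lengths. The forecaster pictured oxide character on O4 and a tertiary cation at C5, so it expected C1-C7 to be close to a finished bond and O4-C5 to be the longer contact.

The RGD1 data set gives the saddle point and the energies: electronic energies at B3LYP-D3/TZVP in the gas phase, each side as the set optimised it, each molecule on its own. Ours, on the set's geometries, are the bond orders (Wiberg, IAO basis) and the IAO charges, at B3LYP-D3(BJ)/def2-SVP. The set assigned the saddle point to this reaction with a trained classifier, and it reports no path followed from it at a DFT level.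

How long is the new carbon-carbon contact? The optimised saddle point, where the reacting atoms form a ring of four, has C1-C7 measuring 2.03 Å at the transition state. On this length, the forecast of 1.62 Å for C1-C7 is 0.41 Å shorter than the calculated value.

And the carbon-oxygen contact? The same structure shows O4-C5 measuring 2.03 Å. The forecast of 2.30 Å for O4-C5 is 0.27 Å longer than the calculated value.

How high is the barrier? The calculation gives a barrier of 61.8 kcal/mol above the separate reactants. As for that height: the blind forecast of 62.0 kcal/mol for the barrier lies 0.2 kcal/mol over the calculated value and counts as a hit.

What do the two sides of the reaction differ by? The energies yield a 13.2 kcal/mol reaction energy. For the way back there is a reverse barrier above the product that comes to 48.6 kcal/mol.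

How far have the bonds come at the saddle point? In terms of bond order, C1-C7 has made 46% of its change in bond order at the transition state, and O4-C5 has made 31% of its change in bond order. On average the two forming bonds stand at 39% of their change in bond order. Turning to where the saddle point stands between the two sides: the blind forecast that the transition state would be late does not hold: the saddle point is early.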